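`[CH:7]#[N+:8][S-:3].C[C:6](C)=[CH:2]CC#N>>C[C:6]1(C)[CH:7]=[N:8][S:3][C@@H:2]1CC#N`

`FC(F)[C:7]#[N+:8][S-:3].C[C:6](C)=[CH:2]CC#N>>C[C:6]1(C)[C:7](C(F)F)=[N:8][S:3][C@H:2]1CC#N`

Taken from left to right as drawn, the one reaction is a 1,3-dipolar cycloaddition of a nitrile sulfide to an alkene and so is the other.

Both reactions share one partner on the left-hand side, the alkene `C[C:6](C)=[CH:2]CC#N`, whose C6 carries two methyl groups and whose C2 carries a cyanomethyl group. The other partner in the hydrogen member is the nitrile sulfide `[CH:7]#[N+:8][S-:3]`, and in the difluoromethyl member it is the nitrile sulfide `FC(F)[C:7]#[N+:8][S-:3]`. Each is a chain of C7, N8 and S3, with a formal positive charge on N8 and a formal negative charge on S3. The right-hand side of each reaction is a single molecule with a five-membered ring: `C[C:6]1(C)[CH:7]=[N:8][S:3][C@@H:2]1CC#N` in the hydrogen member and `C[C:6]1(C)[C:7](C(F)F)=[N:8][S:3][C@H:2]1CC#N` in the difluoromethyl member. That ring runs through C6, C7, N8, S3 and C2 and bears no formal charge. In both members, two bonds are new on the right-hand side: C7-C6 forms and S3-C2 forms. No bond breaks as drawn; C6-C2 drops to a single bond, and C7-N8, triple on the left-hand side, stands as a double bond on the right-hand side. The one group that is changed sits on C7: a hydrogen atom in the hydrogen member, a difluoromethyl group in the difluoromethyl member. On both sides it stands directly on that atom, one whose bonds change.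

Reaction energies are ranked with their signs, the more negative being the lower, and not ranked at 1.0 kcal/mol or less apart; right-hand side less left-hand side, taken between the separate, relaxed molecules of the two sides: that is either member's reaction energy; only the kind of energy changes; level and medium stay B3LYP-D3(BJ)/def2-SVP and the gas phase; neither kind of energy has structures of its own: structures and harmonic frequencies are those of B3LYP-D3(BJ)/def2-SVP; free energy is meant at 298.15 K, with each molecule as an ideal gas at 1 atm; both reactions join two molecules into one; the entropy lost with the free motion of two molecules enters only the free energy, with a plus sign.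

Taken in electronic energy, the reaction energy is -44.7 kcal/mol in the hydrogen member's case and -51.7 kcal/mol in the difluoromethyl member's; the difference comes to 7.0 kcal/mol, and the lower value belongs to the difluoromethyl member.

The hydrogen member has a reaction energy of -26.5 kcal/mol in free energy, the difluoromethyl member one of -31.3 kcal/mol: the difluoromethyl member is lower in reaction energy by 4.8 kcal/mol.

Run the difluoromethyl member's reaction forwards and the hydrogen member's backwards, on paper: the energy of that exchange is the difluoromethyl member's reaction energy less the hydrogen member's.

The shifts from electronic energy to free energy are +18.2 kcal/mol (the hydrogen member) and +20.4 kcal/mol (the difluoromethyl member); that takes the difference from -7.0 kcal/mol to -4.8 kcal/mol: a change of 2.2 kcal/mol.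

From 621 reactions of this class 1,131 pairs were formed and counted: the median shift of a reaction energy is 17.4 kcal/mol in size, the median change of a difference 0.7 kcal/mol; eight in ten differences change by 1.4 kcal/mol or less; for the 879 pairs that can be ranked in electronic energy, the ranking in free energy is the same in 802, reversed in none and too close to call in 77; this pair is part of that count.

If a further pair from the class is to be judged, take the difference as it stands in electronic energy and use that value in free energy: eight pairs out of ten stay within 1.4 kcal/mol; the ranking is kept in 802 of 879 ranked pairs; one reaction energy alone shifts by 17.4 kcal/mol in the median, at least double the 0.7 kcal/mol of a difference; whether the harmonic treatment is right in itself, these counts do not say.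

For this pair the rule is off by 2.2 kcal/mol, a miss outside the 1.4 kcal/mol that covers eight pairs in ten; the difluoromethyl member stays the lower member, in electronic energy and in free energy.

How often such an estimate holds was counted on some computed cases of the class; for further cases it may hold less often.

With the geometries unchanged, a better level, ωB97M-V/def2-TZVP, gives electronic reaction energies of -52.1 kcal/mol for the hydrogen member and -59.6 kcal/mol for the difluoromethyl member.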